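How high is the barrier to swinging the difluorophenyl ring past its neighbour in this molecule?

Here is the drawing: `[c:8]1([Br:2])nc(-n2nccc2)c(=O)[n:1]([c:6]1-[c:3]1[c:7]([F:4])ccc[c:10]1[F:5])[CH2:9]C(C)C`. The source of the energies and structures is a neural network potential, OrbMol v2. The moving part is the bond C6-C3, which joins the six-membered ring holding two nitrogens, a carbonyl and a pyrazole substituent to the difluorophenyl ring. The motion is the passage of two linked aromatic rings through one plane. Around C6-C3, C8 bears a bromine, N1 bears a methylene carbon, C10 bears a fluorine and C7 bears a fluorine. The chain on N1 is an isobutyl group, and H9 sits on its first carbon. Going through the plane brings N1 past C10 and C8 past C7.

Working blind from the drawing, the forecaster reasoned that the rings began almost at right angles, as this kept both fluorines clear of the bromine and of the branched group on N1, and that the gain from flattening was too weak to compete. A faint departure from right angles was allowed for, given the difference between the two sides of the ring. In the flat form the forecaster saw two clashes arriving together, F5 driven into the branched group and F4 driven into the bromine. That group, the forecaster thought, could soften its contact by pointing H9 at the passing fluorine and leaning its methyls towards the carbonyl side, though the carbonyl buttressed it and limited the escape. The bromine could not dodge, so the forecaster pictured it bending away in plane, with the outer angles at C6 and C3 opening and both rings puckering a little. The fluorines were small, which kept the total well under what larger flanking groups demand, yet the combined strain still looked substantial.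

The calculation then gave its answer. The zero is the first minimum, with gas-phase electronic energy. The turn demands a climb of 33.2 kcal/mol to the saddle point. One starting conformer lies behind the barrier. On the barrier the forecaster offered 24.0 kcal/mol, which is 9.2 kcal/mol too low. The end lies at 0.0 kcal/mol against the start, which counts as level. The potential was trained to match ωB97M-V in def2-TZVPD. At the top of the barrier the twist about C6-C3 comes to 6°; it is about 70° in the starting form and about 70° in the final form. The guess for the twist at the start, 86°, lay about 16° too wide. The torsion N1-C6-C3-C7 measures -168° at the top of the barrier. Two contacts deserve a look at the transition state. Where N1 passes C10, the nearest approach is H9···F5 at 2.22 Å. On the edge where C8 faces C7, the closest contact at the top of the barrier is Br2···F4 at 2.75 Å. C6-C3 is 1.48 Å at all three points, and the angle C6-C3-C7 goes from 123° through 123° at the top of the barrier to 121°. A turn in the opposite sense is equivalent in the drawing, as one ring is symmetric about the axis, and was not computed.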